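`N#[C:5][NH:6][CH:7]=[O:3]`

In both molecules N6 carries a cyano group through C5 and a formyl group through C7, whose oxygen is O3. The third substituent on N6 is the one difference: a hydrogen in `N#[C:5][NH:6][CH:7]=[O:3]` and a hydroxy group in `N#[C:5][N:6](O)[CH:7]=[O:3]`. In each member the cyano group moves from N6 to O3. C5-O3 forms and N6-C5 breaks, while N6-C7 rises to a double bond and C7-O3 drops to a single bond. The reacting atoms form a ring of four atoms at the transition state. The varied group therefore sits directly on a reacting atom, the one that gives up the cyano group.

The forecaster pictured O3 attacking the cyano carbon, with N6 as the departing group. The forecaster reasoned that a hydroxy group on N6 should make that nitrogen a better leaving group and should loosen the hold of the amide ground state. The forecaster concluded that the hydroxy member would have the lower barrier. It also thought that the substituent would act only remotely through the nitrogen and would open no wide gap.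

Barriers are counted from the minimum at the reactant end of the path; unless something else is named they are given in electronic energy, in the gas phase, at ωB97M-V/def2-TZVP//B3LYP-D3(BJ)/def2-SVP. On the direction of the effect, the blind forecast that the hydroxy member would have the lower barrier holds: the barrier in electronic energy above the minimum at the reactant end of the path at ωB97M-V/def2-TZVP//B3LYP-D3(BJ)/def2-SVP in the gas phase for the hydrogen member, 57.8 kcal/mol, is higher than that for the hydroxy member, 54.7 kcal/mol. The blind forecast of 2.0 kcal/mol for the gap by which the hydroxy member would lie below the other, both barriers taken in electronic energy above the minimum at the reactant end of the path at ωB97M-V/def2-TZVP//B3LYP-D3(BJ)/def2-SVP in the gas phase, came out 1.1 kcal/mol too small, which counts as a hit. In the calculation, the barrier in electronic energy above the minimum at the reactant end of the path at ωB97M-V/def2-TZVP//B3LYP-D3(BJ)/def2-SVP in the gas phase of the hydroxy member lies 3.1 kcal/mol below that of the hydrogen member.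

The transition state of each member comes next. By bond order is meant the Wiberg bond order in the IAO basis, by charge the IAO charge, at B3LYP-D3(BJ)/def2-SVP. The varied group stands on N6. The next bond to ask about is N6-C5. N6-C5 at the transition state of the hydroxy member, 1.65 Å, is shorter than that bond at the transition state of the hydrogen member, 1.69 Å. The forming bond and the atoms at its two ends are the next question: the two members are about the same in the C5-O3 distance, the charge on C5 and the charge on O3, all at the transition state. The atom that carries the varied group is another matter, and here the charge on N6 at the transition state of the hydroxy member, 0.00 e, is more positive than that at the transition state of the hydrogen member, -0.33 e. Along the path, the transition state is central in both members. As for where each step ends, the reaction energy in electronic energy between the minima at the two ends of the path at ωB97M-V/def2-TZVP//B3LYP-D3(BJ)/def2-SVP in the gas phase for the hydroxy member, 13.6 kcal/mol, is lower than that for the hydrogen member, 21.9 kcal/mol.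

A second set of barriers comes from the method used for the geometries. That method gives a barrier for the hydrogen member of 60.2 kcal/mol in electronic energy above the minimum at the reactant end of the path at B3LYP-D3(BJ)/def2-SVP in the gas phase. The same method gives a barrier for the hydroxy member of 56.5 kcal/mol in electronic energy above the minimum at the reactant end of the path at B3LYP-D3(BJ)/def2-SVP in the gas phase.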